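`[CH2:9]=[N+:1]=[N-:4].C/[CH:5]=[CH:6]/C>>C[C@H:5]1[CH2:9][N:1]=[N:4][C@@H:6]1C`

`[CH2:9]=[N+:1]=[N-:4].C/[CH:6]=[CH:5]/CO>>C[C@H:6]1[N:4]=[N:1][CH2:9][C@@H:5]1CO`

The pair shown is made of two reactions of a single class: each time, from left to right as drawn, a 1,3-dipolar cycloaddition of a diazo compound to an alkene.

The methyl member and the hydroxymethyl member alike hold the same diazo compound on the left-hand side, with its methylene carbon C9 bonded to N1 and N1 bonded to the terminal nitrogen N4, and a ring of five atoms, C5, C9, N1, N4 and C6, on the right-hand side. In both, C9-C5 and N4-C6 are new bonds that the left-hand side does not have. C9-N1 drops to a single bond, and C5-C6 drops to a single bond. The left-hand side of the methyl member has an alkene whose carbons C5 and C6 each bear a methyl group. In the alkene of the hydroxymethyl member, a hydroxymethyl group stands on C5 in place of that methyl group. The changed group sits on C5, an atom whose bonds change: on an alkene carbon on the left-hand side, on a ring carbon on the right-hand side.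

The reaction energies compared come from the single level B3LYP-D3(BJ)/def2-SVP, for the gas phase; a difference of 1.0 kcal/mol or less is too close to call; above that, the lower reaction energy is the more negative or less positive one; right-hand side less left-hand side, taken between the separate, relaxed molecules of the two sides: that is either member's reaction energy; the structures of reactants and products were optimised once, at B3LYP-D3(BJ)/def2-SVP, and their harmonic frequencies come from that level too; a molecule's zero-point-corrected energy takes in, beside the electronic energy, the energy that its harmonic vibrations keep at absolute zero. In electronic energy, -33.0 kcal/mol is computed as the reaction energy of the methyl member, -33.9 kcal/mol as that of the hydroxymethyl member; the two differ by 0.9 kcal/mol: too close to call. The methyl member has a reaction energy of -26.9 kcal/mol in the zero-point-corrected energy, the hydroxymethyl member one of -28.2 kcal/mol: a difference of 1.3 kcal/mol, and the hydroxymethyl member lies lower. Subtracting the methyl member's reaction energy from the hydroxymethyl member's gives the energy of a formal exchange: the hydroxymethyl member's reaction forwards, the methyl member's backwards. From electronic energy to the zero-point-corrected energy, +6.1 kcal/mol is the shift of the methyl member's reaction energy and +5.7 kcal/mol that of the hydroxymethyl member's; the difference was -0.9 kcal/mol and becomes -1.3 kcal/mol: a change of 0.4 kcal/mol. In this class, where 132 pairs of 150 reactions are counted, 0.2 kcal/mol is the median size of a difference's change, 5.4 kcal/mol that of a reaction energy's shift; in eight pairs out of ten the change is 0.4 kcal/mol or less; a lower member is named in electronic energy in 92 pairs; in the zero-point-corrected energy that member stays lower in 87, gives way in none, and the call is too close in 5; the pairs counted for the class include this pair. For a pair of the class that was not counted, the difference in the zero-point-corrected energy can be put equal to the one in electronic energy, a rule that is off by 0.4 kcal/mol or less eight times out of ten; the lower member stays the lower in 87 of 92 pairs that can be ranked; one reaction energy alone shifts by 5.4 kcal/mol in the median, at least double the 0.2 kcal/mol of a difference; the counts compare one setting with the other and give no verdict on the harmonic treatment. Held against that rule, this pair's difference changes by 0.4 kcal/mol, within the rule's 0.4 kcal/mol; no ranking can be given in electronic energy; in the zero-point-corrected energy the hydroxymethyl member is the lower.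

How often such an estimate holds was counted on some computed cases of the class; for further cases it may hold less often.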